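Let us put the step on the board, `c1(cc(Cl)c(Cl)cc1)/C(=N/N=C1\N(C)C([C@@H:3](CC)S1)=O)C.c1c2C(=O)[N:8]([O:6])C(=O)c2ccc1>>c1(Cl)c(Cl)ccc(c1)/C(=N/N=C1/S[C:3](C(=O)N1C)CC)C.[OH:6][N:8]1C(=O)c2c(C1=O)cccc2`, and name the bonds: C3-H3 has to break and H3-O6 has to form. The reaction is a hydrogen atom transfer to the phthalimide N-oxyl radical. On the left the unpaired electron sits on O6; on the right it sits on C3.

What surrounds these atoms? C3 belongs to the ring of the substrate, and besides H3 it carries an ethyl group, the ring sulfur and the ring carbonyl carbon. That ring has five members, among them a nitrogen bearing a methyl group. On the other partner, O6 stands on N8, and N8 is flanked by the two carbonyl groups of the phthalimide oxyl.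

So we have our questions. How far has C3-H3 stretched at the saddle point, and how short is H3-O6 there? Does N8-O6, a single bond as drawn on both sides, change its length at all? How high is the barrier, and where do the two sides lie?

We take the geometry now. In the reactant, the substrate has a C3-H3 distance of 1.09 Å at the reactant end of the path. The optimised saddle structure shows 1.23 Å for H3-O6 and 1.32 Å for C3-H3 at the saddle point. On the product side we find H3-O6 at 0.98 Å at the product end of the path. For the bond inside the oxyl group, we line up N8-O6 measuring 1.25 Å at the path's reactant end, N8-O6 measuring 1.31 Å at the transition state and N8-O6 measuring 1.36 Å at the product end.

Now we turn to energies, and we work in the setting: gas-phase electronic energy, with barriers counted from the complex of both partners. Both geometries and energies were computed with OrbMol v2, a neural network potential. The potential imitates ωB97M-V with def2-TZVPD. A small network taught on similar steps at the potential's target DFT level corrected each electronic energy. How high is the climb? The step has a barrier of 18.9 kcal/mol. And the balance between the two sides? Our last line on the board carries a -4.3 kcal/mol reaction energy between the two end minima, the products staying together as one complex. The start is one located arrangement of the partners, in one conformer, which need not be the lowest. The electronic energies hold no zero-point energy, while a hydrogen moves in this step. The drawing leaves out a hydrogen bond from the former H3 to a carbonyl oxygen (two bonds from C3), present at the end.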